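Carbonyl groups, methyl groups and a methylene end sit on or next to the reacting carbons of this step: `C[CH:5]=O.C=[C:2](C)[CH:6]=O>>C=[C:2](C)[C:5](C)=O.O=[CH2:6]`. The bonds that change in this step: a carbon-carbon bond forms, a carbon-hydrogen bond forms, a carbon-carbon bond breaks and a carbon-hydrogen bond breaks; the members of its class, steps that start from two molecules, drawn from a public data set and recomputed here, share this pattern. For the class it counts which bonds change and which of them share an atom, nothing else in the molecules; no member has more than 10 non-hydrogen atoms.

What are the two starting molecules? One is acetaldehyde, `C[CH:5]=O`. Its carbonyl carbon, C5, bears the oxygen, a methyl group and H5, the aldehyde hydrogen. The other is methacrolein, `C=[C:2](C)[CH:6]=O`, an aldehyde with a carbon-carbon double bond next to its carbonyl carbon. That carbonyl carbon is C6, which bears the oxygen, one hydrogen and a bond to C2. C2 carries the methylene end through its double bond, as well as a methyl group.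

Which bonds change between these atoms? C5-H5 breaks and C6-H5 forms. C2-C6 breaks and C2-C5 forms. At the saddle point the reacting atoms C2, C5, C6 and H5 form a ring of four atoms.

Which molecules leave the step? With C2-C5 as its new bond, `C=[C:2](C)[C:5](C)=O` is an unsaturated ketone: C5 is now a ketone carbon, bound to C2, its methyl group and the oxygen. With C6-H5 as its new bond, `O=[CH2:6]` is formaldehyde: C6 now bears two hydrogens and the oxygen.

Measured from the separated molecules, the two barriers share one level, B3LYP-D3(BJ)/def2-SVP, which also gave geometries and harmonic frequencies; each gas counts as ideal, 1 atm, 298.15 K; in this class two molecules meet at the saddle point. From electronic to Gibbs free energy a barrier adds three changes: zero-point energy, thermal enthalpy, and entropy times minus the temperature. +11.8 kcal/mol: that is the correction of this step, whose barrier is 68.2 kcal/mol in electronic energy and 80.0 kcal/mol in free energy. At the saddle point the two partners travel and tumble as one body; the free motion that is lost shows in the entropy term, +13.2 kcal/mol by itself.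

The class is counted over 85 steps: their median correction is +9.8 kcal/mol, and four in five of them fall between +8.4 kcal/mol and +11.1 kcal/mol; the step told here lies over that range. An estimate for a further step of the class: its electronic barrier and 9.8 kcal/mol on top, give or take 1.4 kcal/mol; at least four counted steps in five bear that out. This step's own sum, 78.0 kcal/mol, misses the computed 80.0 kcal/mol by 2.0 kcal/mol: outside the margin. This step's electronic barrier is better taken from ωB97M-V/def2-TZVP, which on the same geometries gives 75.6 kcal/mol.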